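In `C[Si](C)(C)C[C:2]1=[CH:3][CH2:5][O:6][C:1](=O)[CH2:7]1` the ring has six atoms, one of them oxygen. C1 carries the carbonyl oxygen and is bonded to the ring oxygen O6 and to the methylene C7. C2, the neighbour of C7, bears the trimethylsilylmethyl group and is double-bonded to C3. C5 is a methylene between C3 and O6.

Which bonds have to change on the way to `[CH2:5]=[CH:3][C:2](=[CH2:7])C[Si](C)(C)C` and `O=[C:1]=[O:6]`? C7-C1 breaks and C5-O6 breaks. C7-C2 rises to a double bond, C3-C5 rises to a double bond, and O6-C1 rises to a double bond, while C2-C3 drops to a single bond. The step drawn here, read from left to right, is a retro-hetero-Diels-Alder loss of carbon dioxide from a 3,6-dihydro-2-pyranone to a diene.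

How high does this step lie, and what does it cost or release between the separate molecules? The saddle point and the minima on both sides were optimised at B3LYP-D3(BJ)/def2-SVP, and every other level here is a single point on those geometries. Unless something else is named, an energy here is an electronic energy at B3LYP-D3(BJ)/def2-SVP in the gas phase, and a barrier is counted from the reactant at its lowest located minimum. For the geometry's own level, the calculation gives a 32.7 kcal/mol barrier in electronic energy above the reactant at its lowest located minimum at B3LYP-D3(BJ)/def2-SVP in the gas phase. Its figure for the two sides of the step is a reaction energy in electronic energy between the separate, relaxed molecules of the two sides at B3LYP-D3(BJ)/def2-SVP in the gas phase that comes to 4.2 kcal/mol.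

What do the same structures give when the basis set alone changes? One single point yields a 31.8 kcal/mol barrier in electronic energy above the reactant at its lowest located minimum at B3LYP-D3(BJ)/6-31G(d)//B3LYP-D3(BJ)/def2-SVP in the gas phase. For the two sides, it returns a reaction energy in electronic energy between the separate, relaxed molecules of the two sides at B3LYP-D3(BJ)/6-31G(d)//B3LYP-D3(BJ)/def2-SVP in the gas phase that comes to 5.4 kcal/mol. Set against B3LYP-D3(BJ)/def2-SVP, B3LYP-D3(BJ)/6-31G(d)//B3LYP-D3(BJ)/def2-SVP moves the barrier, counted from the reactant at its lowest located minimum, by 0.9 kcal/mol, which counts as about the same, both in electronic energy in the gas phase.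

The second single point of this kind brings a 30.3 kcal/mol barrier in electronic energy above the reactant at its lowest located minimum at B3LYP-D3(BJ)/def2-TZVP//B3LYP-D3(BJ)/def2-SVP in the gas phase. Beside it stands a reaction energy in electronic energy between the separate, relaxed molecules of the two sides at B3LYP-D3(BJ)/def2-TZVP//B3LYP-D3(BJ)/def2-SVP in the gas phase that comes to -2.5 kcal/mol. Set against B3LYP-D3(BJ)/def2-SVP, B3LYP-D3(BJ)/def2-TZVP//B3LYP-D3(BJ)/def2-SVP lowers the barrier, counted from the reactant at its lowest located minimum, by 2.4 kcal/mol, both in electronic energy in the gas phase.

What remains are two levels with another functional, each with a basis set of its own. What do they give for this saddle point? The one comes to a 39.5 kcal/mol barrier in electronic energy above the reactant at its lowest located minimum at M06-2X/6-311+G(d,p)//B3LYP-D3(BJ)/def2-SVP in the gas phase. For the two sides, it has a reaction energy in electronic energy between the separate, relaxed molecules of the two sides at M06-2X/6-311+G(d,p)//B3LYP-D3(BJ)/def2-SVP in the gas phase that comes to 3.7 kcal/mol. Set against B3LYP-D3(BJ)/def2-SVP, M06-2X/6-311+G(d,p)//B3LYP-D3(BJ)/def2-SVP raises the barrier, counted from the reactant at its lowest located minimum, by 6.8 kcal/mol, both in electronic energy in the gas phase.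

The other single point yields a 40.3 kcal/mol barrier in electronic energy above the reactant at its lowest located minimum at M06-2X/def2-TZVP//B3LYP-D3(BJ)/def2-SVP in the gas phase. Its companion figure is a reaction energy in electronic energy between the separate, relaxed molecules of the two sides at M06-2X/def2-TZVP//B3LYP-D3(BJ)/def2-SVP in the gas phase that comes to 3.1 kcal/mol. Set against B3LYP-D3(BJ)/def2-SVP, M06-2X/def2-TZVP//B3LYP-D3(BJ)/def2-SVP raises the barrier, counted from the reactant at its lowest located minimum, by 7.6 kcal/mol, both in electronic energy in the gas phase.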